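To begin with frontier orbitals, the two molecules need names: partner A is `O=[S:3]1CCC1`, which bears S3, and partner B is `[O:1]=[C:4]([O:5][OH:6])c1ccc(Cl)cc1`, which bears O1, H6, C4, O5 and O6. What follows is electronic energy at B3LYP-D3(BJ)/def2-SVP in the gas phase wherever nothing else is named, with each barrier counted from the complex of the two partners. One pairing to look at is the HOMO of partner A at -6.1 eV with the LUMO of partner B at -2.1 eV. The reverse pairing is the HOMO of partner B at -7.3 eV with the LUMO of partner A at 0.3 eV. Which pairing has the narrower spacing? The gap from the HOMO of partner A to the LUMO of partner B, 4.0 eV, is smaller than the gap from the HOMO of partner B to the LUMO of partner A, 7.6 eV.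

Now the whole step as drawn: `O=[S:3]1CCC1.Clc1ccc([C:4](=[O:1])[O:5][OH:6])cc1>>O=[S:3]1(=[O:6])CCC1.Clc1ccc([C:4]([OH:1])=[O:5])cc1`. As drawn, from left to right, this step is an oxidation of a sulfoxide to a sulfone by a peracid.

Reading the drawing: S3 sits in a four-membered ring with three carbons and already carries one oxygen. O6 is the end oxygen of the chain and holds H6. O5 ties O6 to C4, which also bears O1 as a double bond and the chlorinated benzene ring. S3-O6 has to form and O6-O5 has to break. H6 moves from O6 to O1, so O6-H6 breaks and H6-O1 forms. In the drawing, C4-O1 drops to a single bond and O5-C4 rises to a double bond.

Open questions for these notes: is there an intermediate on the way? In what sequence do the bonds move? Which partner gives electrons?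

On the intermediate: the path runs in one stage.

Now the saddle point. The optimised structure has S3-O6 at 2.11 Å and H6-O1 at 1.66 Å and O6-H6 at 1.01 Å and O6-O5 at 1.80 Å at the transition state. For comparison, the reactant side has O6-O5 measuring 1.43 Å at the reactant end of the path and O6-H6 measuring 0.99 Å.

How far has each bond come? The bond orders are of Wiberg's kind, in the IAO basis and the charges are IAO charges. O6-O5 has covered 48% of the way to its product bond order at the transition state, and S3-O6 has covered 30% of the way to its product bond order. For the two bonds to H6, H6-O1 has covered 12% of the way to its product bond order, and O6-H6 has covered 6% of the way to its product bond order. Where does this point lie between the two ends? The four forming and breaking bonds have made 24% of their change in bond order on average, and the transition state is early.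

And the sequence? Along the path S3-O6 lags behind O6-O5, and along the path S3-O6 changes before O6-H6. The proton's two bonds are a separate question: along the path H6-O1 and O6-H6 change together.

Back to the electrons. Partner A has given up 0.42 e of charge at the transition state, and partner B has taken up 0.42 e of charge at the transition state. The sulfur atom itself shows a charge of 1.00 e on S3 at the reactant end of the path and a charge of 1.24 e on S3 at the transition state.

How high is the climb to this saddle point? The calculation gives a 13.3 kcal/mol barrier in electronic energy above the complex of the two partners at B3LYP-D3(BJ)/def2-SVP in the gas phase.

Where does the step end? The path closes with a reaction energy in electronic energy between the minima at the two ends of the path at B3LYP-D3(BJ)/def2-SVP in the gas phase that comes to -63.0 kcal/mol. Oxidised sulfur needs a larger basis than def2-SVP. With the geometries unchanged, a better level, ωB97M-V/def2-TZVP, gives this step a reaction energy of -78.6 kcal/mol.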